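How high is the barrier between this open-chain aryl radical and its ring?

Here is the reaction: `c1nc(C(=O)N(C[CH:3]=[CH2:5])c2[c:9]c([C@@]3(C)N=C(N)N(S(=O)(=O)C34CC4)C)c(F)cc2)ccc1C#N>>C(#N)c1cnc(C(N2c3ccc(c([c:9]3[C@H:3](C2)[CH2:5])[C@]2(N=C(N(S(=O)(=O)C32CC3)C)N)C)F)=O)cc1`

This is a five-membered ring closure by an aryl radical on an allyl group.

What has to change between the two drawings? In the reactant the unpaired electron stands on C9, a carbon of the benzene ring. C3 and C5 make up the double bond of the allyl group, with C5 as its terminal methylene. C3-C9 forms, and C5-C3 drops to a single bond. No bond is drawn as breaking. In the product the unpaired electron stands on C5, outside the new ring.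

Which groups sit beside the reacting atoms? One neighbour of C9 carries the amide nitrogen, and that nitrogen also bears the allyl group and a carbonyl joined to a pyridine ring with a cyano group. The other neighbour of C9 carries the sulfur-containing ring, with its methyl group and its cyclopropane, and the fluorine stands on the next carbon beyond it.

How far apart are C3 and C9 in the transition structure, and how long is C5-C3 there? The optimised structure shows C3-C9 measuring 2.23 Å in the transition state, against C3-C9 measuring 1.53 Å at the product end. For the other bond, the computation finds C5-C3 at 1.33 Å at the reactant end, C5-C3 measuring 1.36 Å at the saddle and C5-C3 measuring 1.49 Å at the product end.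

How high is the barrier, then, and where does the step end? For the energies, gas-phase electronic energy is meant, measured from the starting minimum. A neural network potential named OrbMol v2 supplied both geometries and energies. The climb comes out as a 5.2 kcal/mol barrier. The ring closure comes with a -25.4 kcal/mol reaction energy, from start to end of the path. The path was followed from one initial conformer. The potential imitates ωB97M-V in def2-TZVPD.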